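Which groups sit on or next to the reacting atoms of `O=c1o[cH:7][cH:1][cH:6][cH:3]1.CC(=O)N(C)[CH:9]=[CH2:4]>>CC(=O)N(C)[C@@H:9]1[C@H:3]2C(=O)O[C@H:7]([CH:1]=[CH:6]2)[CH2:4]1`? C3 lies next to the ring carbonyl carbon, and C7 is bonded to the ring oxygen. C9 bears a nitrogen that also carries a methyl group and an acetyl group, and C4 is a methylene end.

The step drawn here, read from left to right, is a Diels-Alder reaction of a 2-pyrone with an alkene.

What is each molecule? The left side holds two. The pyrone is a six-membered ring of five carbons and one oxygen, with the carbonyl carbon between the ring oxygen and C3; C7, C1, C6 and C3 each carry one hydrogen. The alkene has its double bond between C9 and C4. The right side holds one molecule, a bicycle with C3 and C7 as bridgeheads, linked by three bridges of two atoms each: the carbonyl carbon with the ring oxygen, C6 with C1, and C9 with C4.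

Which bonds are new, and which are gone? Two bonds form, C3-C9 and C7-C4. No bond breaks. C9-C4 drops to a single bond, as do C3-C6 and C1-C7, and C6-C1 rises to a double bond.

What sits at the reacting atoms in the product? C3, C7 and C9 are drawn as stereocentres, each with one hydrogen, and C4 is a methylene between C9 and C7.

The geometries come from B3LYP-D3(BJ)/def2-SVP and stay the same at both levels; reaction energies are differences between the separate, relaxed molecules of the two sides; electronic energies in the gas phase are used throughout.

The reaction energy of this step is -18.8 kcal/mol at B3LYP-D3(BJ)/def2-SVP, -12.0 kcal/mol at B3LYP-D3(BJ)/def2-TZVP, a shift of +6.8 kcal/mol.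

Among the 317 steps counted for this class, the median shift is +7.0 kcal/mol and eight of ten fall between +6.2 kcal/mol and +8.4 kcal/mol; this step is among those counted and lies inside that span.

On a further step of the class, the reaction energy at B3LYP-D3(BJ)/def2-TZVP is estimated as the one at B3LYP-D3(BJ)/def2-SVP plus 7.0 kcal/mol, allowing 1.4 kcal/mol (how far that span reaches from its median); the margin is on the shift between the two levels alone, not on how accurate either level is.

For this step the rule yields -18.8 kcal/mol plus 7.0 kcal/mol, that is -11.8 kcal/mol; the calculation at B3LYP-D3(BJ)/def2-TZVP has -12.0 kcal/mol; the difference, 0.2 kcal/mol, is inside the margin. With the geometries unchanged, a better level, ωB97M-V/def2-TZVP, gives this step a reaction energy of -23.6 kcal/mol.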